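Start with the groups that sit on the reacting atoms, as this reaction draws them: `[H]/[N:7]=[C:9](\C)C(C)N.O=[CH2:1]>>CC(N)[CH:9](C)[NH:7][CH:1]=O`. A carbon-hydrogen bond forms, a carbon-nitrogen bond forms, a carbon-hydrogen bond breaks and a carbon-nitrogen double bond becomes a single bond: this pattern the step shares with the other members of its class, steps that start from two molecules, all from a public data set, all recomputed alike. For the class it counts which bonds change and which of them share an atom, nothing else in the molecules; no member has more than 9 non-hydrogen atoms. What are the two molecules? One is an imine: C9 carries a double bond to N7, and N7 bears one hydrogen. C9 also bears a methyl group and a neighbouring carbon, and that neighbouring carbon holds another methyl group and an amino group. The other molecule is formaldehyde: C1 bears a double-bonded oxygen and two hydrogens, and one of those hydrogens is H1. Which bonds change? C1-H1 breaks and C9-H1 forms, so you can follow H1 from the carbon of formaldehyde to the imine carbon. N7-C1 forms as well, and C9-N7 drops to a single bond. What do the reacting atoms make at the saddle point? There, C9, N7, C1 and H1 form a ring of four atoms. And what is new in the product? You now have a formamide: C9 is a saturated carbon bearing the former H1, and N7 links it to C1, the carbon of a formyl group. Barriers from the separated molecules, in electronic energy, in the gas phase, on geometries optimised at B3LYP-D3(BJ)/def2-SVP. From B3LYP/def2-SVP to B3LYP-D3(BJ)/def2-SVP this step's barrier goes from 42.9 kcal/mol to 38.8 kcal/mol: by -4.1 kcal/mol. For that change the class's median is -4.7 kcal/mol over 32 steps computed alike; eight of ten lie between -5.8 kcal/mol and -3.5 kcal/mol; this step lies inside that span. Take the barrier at B3LYP/def2-SVP of a next step computed alike and add the median of its class; the barrier at B3LYP-D3(BJ)/def2-SVP should lie within 1.2 kcal/mol of that: eight of ten or more of the counted steps lay inside. Left as it stands, this step's 42.9 kcal/mol at B3LYP/def2-SVP lies 4.1 kcal/mol from its barrier at B3LYP-D3(BJ)/def2-SVP; the sum with the median, 38.2 kcal/mol, is 0.6 kcal/mol off, within the allowance. This step belongs to the 32 steps counted.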